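How large is the gap between the barriers that two kinds of calculation give for this step, and what do I allow for on a next step of its kind?

Start with what the drawing puts at the reacting atoms: `C[C:5]1=[CH:2][CH:3]=[C:4](c2cccnc2)[CH2:6][S:8](=O)(=O)[CH2:9]1>>C[C:5](/[CH:2]=[CH:3]\[C:4](c1cccnc1)=[CH2:6])=[CH2:9].O=[S:8]=O`.

The step drawn here, read from left to right, is a cheletropic loss of sulfur dioxide from a 2,7-dihydrothiepine 1,1-dioxide to a hexa-1,3,5-triene whose middle double bond is cis along the chain.

The sulfur S8 carries two oxo oxygens and stands in a seven-membered ring, with a methylene carbon on either side of it, C6 and C9. C6 is bonded to C4, which bears a pyridyl group, joined through the ring carbon next but one to the nitrogen. C9 is bonded to C5, which bears a methyl group. Between C5 and C4 lie the ring carbons C2 and C3, each with one hydrogen. The two double bonds of the ring are C2-C5 and C4-C3.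

Both bonds to sulfur are lost: C6-S8 breaks and C9-S8 breaks, and S8 departs with its two oxygens as `O=S=O`. In the carbon chain, C6-C4 rises to a double bond, C5-C9 rises to a double bond and C3-C2 rises to a double bond, while C4-C3 drops to a single bond and C2-C5 drops to a single bond. New in the open-chain triene `[CH2:9]=[C:5](C)/[CH:2]=[CH:3]\[C:4](=[CH2:6])c1cccnc1` are two terminal methylene ends, C6 on the carbon with the pyridyl group and C9 on the carbon with the methyl group.

Electronic energies in the gas phase, barriers from the reactant at its lowest located minimum; both levels on geometries from B3LYP-D3(BJ)/def2-SVP. The barrier of this step: 22.7 kcal/mol at B3LYP-D3(BJ)/def2-SVP; 38.5 kcal/mol at ωB97M-V/def2-TZVP; the move, +15.8 kcal/mol. In its class, 109 steps computed alike, the same change comes to +16.9 kcal/mol in the median and to between +16.1 kcal/mol and +17.3 kcal/mol in eight of ten: this step lies under the lower end of that span. For a next step of this class computed alike, add the class's median to its barrier at B3LYP-D3(BJ)/def2-SVP and allow 0.8 kcal/mol either way for the barrier at ωB97M-V/def2-TZVP: of the steps counted, eight of ten or more bear that out. This step's own barriers, 22.7 kcal/mol at B3LYP-D3(BJ)/def2-SVP and 38.5 kcal/mol at ωB97M-V/def2-TZVP, differ by 15.8 kcal/mol; with the median added the sum reads 39.6 kcal/mol and misses by 1.1 kcal/mol: outside the allowance. The 109 steps counted include this step.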